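`CC(C)[C:9](=[O:2])[N:5](C)[SiH:3](C)C`

Si3-O2 has to be made and Si3-N5 has to be broken in the reaction `CC(C)[C:9](=[O:2])[N:5](C)[SiH:3](C)C>>CC(C)/[C:9]([O:2][SiH:3](C)C)=[N:5]\C`. The step drawn here, read from left to right, is a 1,3-shift of a silyl group from nitrogen to oxygen.

What is the reactant? It is an amide with silicon on its nitrogen. C9 bears the carbonyl oxygen O2, the nitrogen N5 and an isopropyl group. N5 bears C9, a methyl group and Si3, and it carries no hydrogen. Si3 bears N5, one hydrogen and two methyl groups. O2 has C9 as its one neighbour. Neither side of the reaction holds a ring or a formal charge.

Which other bonds change? The two bonds at C9 that link it to the reacting heteroatoms change their order. N5-C9, drawn single in the reactant, rises to a double bond. C9-O2, drawn double in the reactant, drops to a single bond.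

Which groups stand apart from the change? The isopropyl group on C9, the methyl group on N5, and the hydrogen and two methyl groups on Si3 all stay on the atoms that bear them in the reactant.

What is new in the product? It is a silyl imidate, in which O2 now bears Si3 and N5 has the methyl group as its one substituent. Across the N5-C9 double bond, the drawn geometry places that methyl group on the side of the isopropyl group, opposite O2.

Both barriers are electronic energies in the gas phase, counted from the reactant at its lowest located minimum, on geometries from B3LYP-D3(BJ)/def2-SVP. 14.9 kcal/mol at B3LYP-D3(BJ)/def2-SVP, 13.0 kcal/mol at ωB97M-V/def2-TZVP: this step's barrier moves by -1.9 kcal/mol between the two. The 92 steps of its class computed alike show -2.1 kcal/mol in the median for that change, eight of ten between -3.6 kcal/mol and -1.5 kcal/mol: this step lies inside that span. A next step of this class computed alike: its barrier at B3LYP-D3(BJ)/def2-SVP plus the class's median, give or take 1.5 kcal/mol, is what to expect at ωB97M-V/def2-TZVP: it held in eight of ten or more of these steps. On this step itself 14.9 kcal/mol with the median added gives 12.8 kcal/mol, 0.2 kcal/mol from the 13.0 kcal/mol at ωB97M-V/def2-TZVP: within that allowance; with nothing added the two barriers lie 1.9 kcal/mol apart; this step is one of the 92 steps counted.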